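In `FC(F)(F)/[CH:3]=[CH:2]/[CH:8]=[CH2:5]` the trifluoromethyl group sits on C3, at one end of the chain C3, C2, C8, C5, and the other end, C5, is a methylene end. In `CCC(=O)/[CH:9]=[CH:1]/C` the propanoyl group stands on C9 and a methyl group on C1, the two carbons of the double bond C9-C1. The reaction as drawn is `FC(F)(F)/[CH:3]=[CH:2]/[CH:8]=[CH2:5].CCC(=O)/[CH:9]=[CH:1]/C>>CCC(=O)[C@@H:9]1[CH2:5][CH:8]=[CH:2][C@H:3](C(F)(F)F)[C@H:1]1C`. As drawn, from left to right, this step is a Diels-Alder reaction. C5-C9 and C3-C1 form as new bonds, and a six-membered ring closes. C8-C2 rises to a double bond, while C5-C8, C2-C3 and C9-C1 each drop to a single bond. The path discussed passes through an endo transition state, with the propanoyl group as reference and the carbonyl group on C9 s-cis.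

The forecaster reasoned that the trifluoromethyl group would deplete the diene of electrons and that the ketone would do the same to the dienophile. It reasoned that no donor was present to ease the charge transfer. The forecaster thought that the new bond C3-C1 would cost energy at the transition state, since it would join two substituted carbons. The forecaster concluded that both points should push the barrier up. For the reaction energy, two pi bonds turning into two sigma bonds were expected to release a great deal of energy. The forecaster reasoned that the substituted product ring and the lost conjugation between carbonyl and alkene would take back part of that gain.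

Unless the sentence names something else, read every energy as electronic energy at ωB97M-V/def2-TZVP on geometries from B3LYP-D3(BJ)/def2-SVP in the gas phase and every barrier as measured from the separated molecules. The calculation finds a barrier of 19.3 kcal/mol above the separated molecules, in electronic energy at ωB97M-V/def2-TZVP//B3LYP-D3(BJ)/def2-SVP in the gas phase. The blind forecast of 27.5 kcal/mol for the barrier in electronic energy above the separated molecules at ωB97M-V/def2-TZVP//B3LYP-D3(BJ)/def2-SVP in the gas phase proved 8.2 kcal/mol too high.

The next kind of energy brings a barrier of 21.2 kcal/mol above the separated molecules, in electronic energy with zero-point energy at ωB97M-V/def2-TZVP//B3LYP-D3(BJ)/def2-SVP in the gas phase. The enthalpy of activation is the heat content of the saddle point relative to the starting molecules, that is, the electronic energy plus the zero-point and thermal energies and the pressure-volume term. For that quantity the computed result is a barrier of 20.3 kcal/mol above the separated molecules, in enthalpy at ωB97M-V/def2-TZVP//B3LYP-D3(BJ)/def2-SVP in the gas phase. Free energy comes next, with a barrier of 34.7 kcal/mol above the separated molecules, in free energy (harmonic, 1 atm) at ωB97M-V/def2-TZVP//B3LYP-D3(BJ)/def2-SVP in the gas phase. The treatment of low modes gives a barrier of 35.8 kcal/mol above the separated molecules, in free energy (low modes after Grimme, 1 atm) at ωB97M-V/def2-TZVP//B3LYP-D3(BJ)/def2-SVP in the gas phase. Turning to the standard state, the harmonic treatment gives a barrier of 32.8 kcal/mol above the separated molecules, in free energy (harmonic, 1 M) at ωB97M-V/def2-TZVP//B3LYP-D3(BJ)/def2-SVP in the gas phase. The same standard state with the low-mode treatment gives a barrier of 33.9 kcal/mol above the separated molecules, in free energy (low modes after Grimme, 1 M) at ωB97M-V/def2-TZVP//B3LYP-D3(BJ)/def2-SVP in the gas phase.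

The step closes with a reaction energy of -35.8 kcal/mol between the minima at the two ends of the path, in electronic energy at B3LYP-D3(BJ)/def2-SVP in the gas phase. It also carries a reaction energy of -38.9 kcal/mol between the minima at the two ends of the path, in electronic energy at ωB97M-V/def2-TZVP//B3LYP-D3(BJ)/def2-SVP in the gas phase. Finally it shows a reaction energy of -44.3 kcal/mol between the separate, relaxed molecules of the two sides, in electronic energy at ωB97M-V/def2-TZVP//B3LYP-D3(BJ)/def2-SVP in the gas phase. The blind forecast of -32.0 kcal/mol for the reaction energy in electronic energy between the separate, relaxed molecules of the two sides at ωB97M-V/def2-TZVP//B3LYP-D3(BJ)/def2-SVP in the gas phase proved 12.3 kcal/mol too high.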